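I start with the drawing of `[H]/N=[C:6]([O:4]C)/[C:3](N)=[CH:9]\C`. C6 carries an imine nitrogen with its hydrogen, and it carries O4, which holds a methyl group. C6 is joined to C3. C3 bears an amino group and is drawn with a double bond to C9. C9 has one hydrogen and one methyl group.

Now the product, `C[O:4][CH:9](C)[C:3](N)=[C:6]=N`. O4 still holds its methyl group, but it sits on C9. So the methoxy group moves from one end of the three-carbon chain to the other end. I write down the changes one at a time. C9-O4 forms. C6-O4 breaks. C3-C9 drops to a single bond. C6-C3 rises to a double bond. C6 keeps its double bond to nitrogen, so in the product C6 stands between two double bonds.

Which atoms take part at the saddle point? O4, C6, C3 and C9. At the saddle point these reacting atoms form a ring of four atoms. I commit to that picture: one oxygen passed across, inside a four-membered ring of reacting atoms.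

Two things are open. How high is the barrier for this shift? And how does the number differ when the same optimised structures are evaluated at other levels?

I fix the convention now: energies are given in electronic energy at B3LYP-D3(BJ)/def2-SVP in the gas phase, unless something else is named, and a barrier is counted from the minimum at the reactant end of the path.

For the methoxy shift, the calculation finds a barrier in electronic energy above the minimum at the reactant end of the path at B3LYP-D3(BJ)/def2-SVP in the gas phase that comes to 74.4 kcal/mol. For the product side I note a reaction energy of 25.1 kcal/mol in electronic energy between the minima at the two ends of the path at B3LYP-D3(BJ)/def2-SVP in the gas phase.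

Next I take the level with the same name but lacking the added term. The single points yield a barrier in electronic energy above the minimum at the reactant end of the path at B3LYP/def2-SVP//B3LYP-D3(BJ)/def2-SVP in the gas phase that comes to 74.0 kcal/mol. As for the shift, in electronic energy in the gas phase, the change from B3LYP-D3(BJ)/def2-SVP to B3LYP/def2-SVP//B3LYP-D3(BJ)/def2-SVP moves the barrier, counted from the minimum at the reactant end of the path, by 0.5 kcal/mol, which counts as about the same. The two ends of the path are separated by a reaction energy of 24.3 kcal/mol in electronic energy between the minima at the two ends of the path at B3LYP/def2-SVP//B3LYP-D3(BJ)/def2-SVP in the gas phase.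

Then the remaining level. Here the computed result is a barrier in electronic energy above the minimum at the reactant end of the path at M06-2X/def2-TZVP//B3LYP-D3(BJ)/def2-SVP in the gas phase that comes to 79.0 kcal/mol. Beside it stands a reaction energy of 22.5 kcal/mol in electronic energy between the minima at the two ends of the path at M06-2X/def2-TZVP//B3LYP-D3(BJ)/def2-SVP in the gas phase. Set against the geometry's own level, in electronic energy in the gas phase, the change from B3LYP-D3(BJ)/def2-SVP to M06-2X/def2-TZVP//B3LYP-D3(BJ)/def2-SVP raises the barrier, counted from the minimum at the reactant end of the path, by 4.5 kcal/mol.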